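The task is to trace the step below along its path, from the drawn structures to its transition state and to the energies on either side of it. The step as drawn is `O[O-:2].C#C[CH2:8][N+:6](C)(C)C>>C#C[CH2:8][O:2]O.C[N:6](C)C`. In the anion `O[O-:2]`, the negative formal charge sits on O2, and O2 is bonded to a second oxygen that carries a hydrogen. In the cation `C#C[CH2:8][N+:6](C)(C)C`, the positive formal charge sits on N6, which bears three methyl groups and the methylene carbon C8. C8 is bonded to N6, to a carbon of the terminal alkyne and to two hydrogens. On the right-hand side stand `C#C[CH2:8][O:2]O`, which holds O2 on C8, and `C[N:6](C)C`, a neutral amine in which N6 keeps its three methyl groups. Neither of these two carries a formal charge. The carbon-carbon triple bond is drawn on both sides, as is the oxygen-oxygen bond, and neither is among the bonds that change. Comparing the two sides leaves two bonds: O2-C8 forms and C8-N6 breaks.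

The step drawn here, read from left to right, is a bimolecular nucleophilic substitution at an onium salt by an anion. The path has a single stage. The setting, unless another is named: electronic energy, B3LYP-D3(BJ)/ma-def2-SVP (with p functions on hydrogen), a conductor-like polarizable continuum model of acetonitrile, with a barrier measured from the complex of the two partners; the geometries were optimised in that medium too. The bond orders are of Wiberg's kind, in the IAO basis.

The atoms to watch are O2, C8 and N6: the oxygen of the anion, the carbon between the alkyne and the nitrogen, and the nitrogen that carries the methyl groups. At 6% of the stretch of the path in which the bonds change, the electronic energy at B3LYP-D3(BJ)/ma-def2-SVP (with p functions on hydrogen) in a conductor-like polarizable continuum model of acetonitrile is 11.4 kcal/mol above the complex of the two partners, with O2-C8 at 2.37 Å (bond order 0.08), C8-N6 at 1.66 Å (0.79).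

Where does the transition state lie? The transition state lies at 38% of the stretch of the path in which the bonds change.

How high is the barrier to that point? The calculation gives a barrier of 18.9 kcal/mol at B3LYP-D3(BJ)/ma-def2-SVP (with p functions on hydrogen) in a conductor-like polarizable continuum model of acetonitrile, in electronic energy, above the complex of the two partners. Beside it stands a barrier of 22.1 kcal/mol at ωB97M-V/def2-TZVP//B3LYP-D3(BJ)/ma-def2-SVP (with p functions on hydrogen) in a conductor-like polarizable continuum model of acetonitrile, in electronic energy, above the complex of the two partners.

At the transition state the same atoms are the ones to read, through O2-C8 and C8-N6. At 38% of the stretch of the path in which the bonds change, the electronic energy at B3LYP-D3(BJ)/ma-def2-SVP (with p functions on hydrogen) in a conductor-like polarizable continuum model of acetonitrile is 18.9 kcal/mol above the complex of the two partners, with O2-C8 at 2.08 Å (bond order 0.32), C8-N6 at 1.98 Å (0.46). From the point at 38% of that stretch the energy has 30.0 kcal/mol yet to fall to the minimum at the product end of the path. The step as a whole comes out with a reaction energy of -11.1 kcal/mol at B3LYP-D3(BJ)/ma-def2-SVP (with p functions on hydrogen) in a conductor-like polarizable continuum model of acetonitrile, in electronic energy, between the minima at the two ends of the path.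

Is this transition state early, central or late? Early or late is judged here by the bond orders: on average the two forming and breaking bonds have come 40% of their way at the transition state (early under 40%, late over 60%), which makes it central; the place on the way, in per cent of the stretch, is a second measure.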